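`C[CH:2]=[C:5]=O.C1CC([CH:6]=[O:1])C1`

How high is the barrier of this step, and what becomes of the number when the kind of energy or the level of theory is changed? In the ketene, C2 carries a methyl group and one hydrogen and is double-bonded to C5, which also bears the ketene oxygen. In the aldehyde, C6 carries a cyclobutyl group and one hydrogen and is double-bonded to O1. The reaction as drawn is `C[CH:2]=[C:5]=O.C1CC([CH:6]=[O:1])C1>>C[C@@H:2]1[C:5](=O)[O:1][C@H:6]1C1CCC1`. C2-C6 and C5-O1 form as new bonds, C2-C5 drops to a single bond and C6-O1 drops to a single bond. The new ring of the product has four members. As drawn, from left to right, this step is a [2+2] cycloaddition of a ketene with a carbonyl compound to a beta-lactone.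

The forecaster thought that the methyl group would raise the nucleophilicity of its carbon slightly. The cyclobutyl group would not strongly activate the aldehyde. The forecaster reasoned that the gas phase would offer no Lewis acid to activate the carbonyl and no solvent to stabilise a charge-separated transition state. The forecaster argued that turning two pi bonds into two sigma bonds should pay well, and that the four-membered ring should take back a large part of that gain. Losing the cumulated system and gaining an ester carbonyl should still leave the step clearly favourable.

For what follows, energies are given in electronic energy at ωB97M-V/def2-TZVP//B3LYP-D3(BJ)/def2-SVP in the gas phase, unless something else is named, and a barrier is counted from the separated molecules. The step has a 22.0 kcal/mol barrier in electronic energy above the separated molecules at ωB97M-V/def2-TZVP//B3LYP-D3(BJ)/def2-SVP in the gas phase. Concerning this climb, the blind forecast of 28.0 kcal/mol for the barrier in electronic energy above the separated molecules at ωB97M-V/def2-TZVP//B3LYP-D3(BJ)/def2-SVP in the gas phase came out 6.0 kcal/mol too high.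

The ladder of energies starts from there. Its first rung is a 23.6 kcal/mol barrier in electronic energy with zero-point energy above the separated molecules at ωB97M-V/def2-TZVP//B3LYP-D3(BJ)/def2-SVP in the gas phase. Next stands a 22.9 kcal/mol barrier in enthalpy above the separated molecules at ωB97M-V/def2-TZVP//B3LYP-D3(BJ)/def2-SVP in the gas phase. The free energy of activation is the difference in free energy between the transition state and the starting molecules at a given temperature and standard state. The calculation arrives at a 35.6 kcal/mol barrier in free energy (harmonic, 1 atm) above the separated molecules at ωB97M-V/def2-TZVP//B3LYP-D3(BJ)/def2-SVP in the gas phase. Going from electronic energy to free energy (harmonic, 1 atm) at B3LYP-D3(BJ)/def2-SVP in the gas phase raises the barrier, counted from the separated molecules, by 13.6 kcal/mol. The treatment of the low modes comes next, with a 36.4 kcal/mol barrier in free energy (low modes after Grimme, 1 atm) above the separated molecules at ωB97M-V/def2-TZVP//B3LYP-D3(BJ)/def2-SVP in the gas phase. The standard state is the final rung, where the step shows a 33.7 kcal/mol barrier in free energy (harmonic, 1 M) above the separated molecules at ωB97M-V/def2-TZVP//B3LYP-D3(BJ)/def2-SVP in the gas phase. Its companion figure is a 34.5 kcal/mol barrier in free energy (low modes after Grimme, 1 M) above the separated molecules at ωB97M-V/def2-TZVP//B3LYP-D3(BJ)/def2-SVP in the gas phase.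

Now the methods, on unchanged geometries. Keeping the structures of the saddle point and of the minima on both sides as B3LYP-D3(BJ)/def2-SVP gave them, the barrier in electronic energy above the separated molecules in the gas phase is 17.5 kcal/mol at B3LYP-D3(BJ)/def2-SVP, 16.6 kcal/mol at B3LYP-D3(BJ)/6-31G(d), 20.6 kcal/mol at M06-2X/6-31G(d), 16.9 kcal/mol at PBE0-D3(BJ)/def2-TZVP and 22.0 kcal/mol at ωB97M-V/def2-TZVP. Each alternative also has its shift. In the first case, set against B3LYP-D3(BJ)/def2-SVP, B3LYP-D3(BJ)/6-31G(d)//B3LYP-D3(BJ)/def2-SVP moves the barrier, counted from the separated molecules, by 0.9 kcal/mol, which counts as about the same, both in electronic energy in the gas phase. In the second case, set against B3LYP-D3(BJ)/def2-SVP, M06-2X/6-31G(d)//B3LYP-D3(BJ)/def2-SVP raises the barrier, counted from the separated molecules, by 3.1 kcal/mol, both in electronic energy in the gas phase. In the third case, set against B3LYP-D3(BJ)/def2-SVP, PBE0-D3(BJ)/def2-TZVP//B3LYP-D3(BJ)/def2-SVP moves the barrier, counted from the separated molecules, by 0.6 kcal/mol, which counts as about the same, both in electronic energy in the gas phase.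

What remains is where the step leads, namely to `C[C@@H]1C(=O)O[C@H]1C1CCC1`. The path closes with a reaction energy in electronic energy between the minima at the two ends of the path at ωB97M-V/def2-TZVP//B3LYP-D3(BJ)/def2-SVP in the gas phase that comes to -31.0 kcal/mol. Beside it stands a reaction energy in electronic energy between the minima at the two ends of the path at B3LYP-D3(BJ)/def2-SVP in the gas phase that comes to -28.4 kcal/mol. The third figure is a reaction energy in electronic energy between the separate, relaxed molecules of the two sides at ωB97M-V/def2-TZVP//B3LYP-D3(BJ)/def2-SVP in the gas phase that comes to -36.0 kcal/mol. As for the balance of the whole step, the blind forecast of -27.0 kcal/mol for the reaction energy in electronic energy between the separate, relaxed molecules of the two sides at ωB97M-V/def2-TZVP//B3LYP-D3(BJ)/def2-SVP in the gas phase came out 9.0 kcal/mol too high.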